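Study note, starting with the groups on and next to the reacting atoms, read straight off the drawing: `COC(=O)[N-:5]/[N+:8](C)=[N:6]/C.COC(=O)[CH:2]=[CH2:7]>>COC(=O)[N:5]1[N:8](C)[N:6](C)[CH2:7][C@@H:2]1C(=O)OC`. As drawn, from left to right, this step is a 1,3-dipolar cycloaddition of an azimine to an alkene.

The azimine is a chain of three nitrogens, N5, N8 and N6. N5, at one end, carries a methoxycarbonyl group and the formal negative charge. N8, in the middle, carries a methyl group and the formal positive charge. N6, at the other end, carries a methyl group and is double-bonded to N8. Each end of the chain therefore has one substituent, a carbonyl carbon on N5 and a methyl carbon on N6.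

The alkene has two different ends as well. C2 carries one hydrogen and a methyl ester group. C7 is a methylene end with two hydrogens and no other substituent.

Two bonds form in this step. N6-C7 joins the methyl-bearing end of the chain to the methylene end of the alkene. N5-C2 joins the nitrogen bearing the methoxycarbonyl group to the alkene carbon bearing the ester group. N6-N8 drops to a single bond, and C7-C2 drops to a single bond. No bond breaks outright. The transition state is endo, with the carbonyl of the ester group on C2 s-cis to the C7-C2 double bond.

New in the product is a neutral five-membered ring with three nitrogens in a row and two carbons, and the formal charges of the azimine are gone. C2 is now a stereocentre, bearing N5, C7, the ester group and one hydrogen.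

Gas phase, electronic energies, barriers from the complex of the two partners; the geometries come from B3LYP-D3(BJ)/def2-SVP. The two molecules first bind to a complex that lies 13.4 kcal/mol below them at B3LYP-D3(BJ)/def2-SVP; the saddle point lies above that complex and 1.7 kcal/mol below the separated molecules: hence the barriers here count from the complex. One caution: in a basis of this size each partner borrows the other's basis functions once the two are close, which lowers the complex and the transition state by a few kcal/mol against the separated molecules (basis-set superposition). This step's barrier is 11.7 kcal/mol at B3LYP-D3(BJ)/def2-SVP and 14.6 kcal/mol at B3LYP-D3(BJ)/def2-TZVP: it moves by +2.9 kcal/mol. Of its class 186 steps are computed alike: for them that move has a median of +2.9 kcal/mol, and eight of ten lie between +2.0 kcal/mol and +3.9 kcal/mol: this step lies inside that span. In eight of ten or more of these steps the class's median, added to the barrier at B3LYP-D3(BJ)/def2-SVP, gave the barrier at B3LYP-D3(BJ)/def2-TZVP to within 1.0 kcal/mol: on a next step of the class computed alike allow for that much. For this step the sum is 14.6 kcal/mol and the barrier at B3LYP-D3(BJ)/def2-TZVP 14.6 kcal/mol: 0.0 kcal/mol apart, within the allowance; taken as it is, the barrier at B3LYP-D3(BJ)/def2-SVP misses that at B3LYP-D3(BJ)/def2-TZVP by 2.9 kcal/mol; this step is one of the 186 steps counted.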